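For `C[C:8](=[O:7])/[C:1](N)=[C:3](/C)O>>C[C:8]12[O:7][C:1]1(N)[C:3]2(C)O`, which bonds have to be made and which broken, and how far is the barrier of the step corrected? This step is classed by the bonds that change in it: a carbon-carbon bond forms, a carbon-oxygen bond forms, a carbon-carbon double bond becomes a single bond and a carbon-oxygen double bond becomes a single bond; the other members are steps that start from one molecule, taken from a public data set and computed anew, that share this pattern. For the class it counts which bonds change and which of them share an atom, nothing else in the molecule; no member has more than 9 non-hydrogen atoms.

C3-C8 and C1-O7 have to be made. C1-C3 drops to a single bond and C8-O7 drops to a single bond, so no bond breaks outright. The reactant is one open-chain molecule. C8 is its carbonyl carbon: it is double-bonded to O7, carries a methyl group and is joined by a single bond to C1. C1 carries an amino group and is double-bonded to C3, which carries a methyl group and a hydroxyl group. The new bond C3-C8 links the two ends of the three-carbon chain C8, C1, C3, and the new bond C1-O7 links the carbonyl oxygen to the middle carbon of that chain. At the saddle point C1, C3, C8 and O7 form a ring of four atoms. The product holds two new three-membered rings, one of C1, C3 and C8 and one of C1, C8 and O7, and they share the bond between C1 and C8. O7 is now a ring oxygen with two single bonds, and C1, C3 and C8 each have four single bonds.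

One level throughout, B3LYP-D3(BJ)/def2-SVP, gas phase, geometries and harmonic frequencies included; in this class one molecule passes through the saddle point; each barrier is taken from the minimum at the reactant end of the path. No vibration is ever at rest; what all of them keep at absolute zero is the zero-point energy, and its change enters the barrier. This step's barrier goes from 81.2 kcal/mol in electronic energy to 79.9 kcal/mol with zero-point energy: by -1.3 kcal/mol. In the 107 steps counted for this class the median correction is -1.6 kcal/mol, four in five from -2.5 kcal/mol to -1.0 kcal/mol; this step's correction lies inside that range. With 1.6 kcal/mol taken off, the electronic barrier met the barrier with zero-point energy within 0.9 kcal/mol in at least four of five counted steps; the same serves for a further step of the class. 81.2 kcal/mol less 1.6 kcal/mol leaves 79.6 kcal/mol; computed: 79.9 kcal/mol; the gap, 0.3 kcal/mol, lies inside the margin.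

How often such an estimate holds was counted on some computed cases of the class; for further cases it may hold less often.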